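`C[C:9]([C:7](=O)[CH3:5])=[C:8](C)C`

Let us put the reactant on the board and read it before anything else: `C[C:7](=[O:6])[C:9](C)=[C:8](C)C`. The carbonyl carbon C7 carries the oxygen O6 and a methyl group, and it is bonded to C9. C9 carries one methyl group and is doubly bonded to C8, which carries two methyl groups. In the labelling of the second channel the methyl carbon on C7 is C5.

From this one molecule we draw two arrows. In channel 1, `C[C:7](=[O:6])[C:9](C)=[C:8](C)C>>C[C:7]1=[C:9](C)[C:8](C)(C)[O:6]1`, the new bond C8-O6 forms and gives a four-membered ring in the product. C9-C8 drops to a single bond, C7-C9 rises to a double bond, and C7-O6 drops to a single bond. In channel 2, `C[C:9]([C:7](=O)[CH3:5])=[C:8](C)C>>C[C:9](=[C:7]=O)[C:8](C)(C)[CH3:5]`, C5-C8 forms and C5-C7 breaks. Here too C7-C9 rises to a double bond and C9-C8 drops to a single bond, and the product is `CC(=C=O)C(C)(C)C`. In each channel the reacting atoms form a ring of four atoms at the transition state.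

What would one say from the drawings alone? The forecaster reasoned that the ring closure uses the pi electrons of the carbonyl and alkene units, and it reasoned that the price would be lost conjugation and a small ring. The forecaster thought that the methyl groups on C8 would stabilise positive character there as the oxygen donates. For the methyl shift the forecaster argued that a saturated carbon has no lone pair or pi orbital to bridge with. It reasoned that the migrating methyl would be poorly aligned with both carbons at once. The forecaster expected that channel 1 would have the lower barrier, and it expected a wide gap between the two.

Before we write energies down, the convention: unless something else is named, an energy here is an electronic energy at B3LYP-D3/TZVP in the gas phase, and a barrier is counted from the reactant as the data set optimised it on its own. The energies are the RGD1 data set's own, at B3LYP-D3/TZVP; the set assigned each saddle point to its reaction with a trained classifier and reports no path followed from any of them at a DFT level; bond orders and charges are ours, at B3LYP-D3(BJ)/def2-SVP on the data set's geometries. On which barrier lies where, the blind forecast that channel 1 would have the lower barrier holds: the barrier in electronic energy at B3LYP-D3/TZVP in the gas phase (above the reactant as the data set optimised it on its own) on channel 1, 44.2 kcal/mol, is lower than that on channel 2, 78.3 kcal/mol. As for the distance between them, the blind forecast of 30.0 kcal/mol for the gap by which channel 1 would lie below the other, both barriers taken in electronic energy at B3LYP-D3/TZVP in the gas phase (above the reactant as the data set optimised it on its own), came out 4.1 kcal/mol too small.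

Now the two saddle points themselves. The optimised structure of the ring closure has C8-O6 at 2.08 Å at the transition state of channel 1. For the methyl shift we find lengths of 2.24 Å for C5-C8 and 2.00 Å for C5-C7 at the transition state of channel 2. To speak of how far these bonds have changed we need a definition: the bond orders are of Wiberg's kind, in the IAO basis, at B3LYP-D3(BJ)/def2-SVP on the data set's geometries. With that in hand, the two forming and breaking bonds have made 45% of their change in bond order on average at the transition state of channel 2, and the same structure shows a synchronicity of 0.82 at the transition state of channel 2. On the position of the saddle points, the transition state is central in both channels.

Next the two product sides: the reaction energy in electronic energy at B3LYP-D3/TZVP in the gas phase (between the molecules of the two sides, each as the data set optimised it on its own) on channel 1, 18.9 kcal/mol, is higher than that on channel 2, 5.0 kcal/mol.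

What can we write at the bottom of the board about the fork? The computed difference is this much: the barrier in electronic energy at B3LYP-D3/TZVP in the gas phase (above the reactant as the data set optimised it on its own) of channel 2 lies 34.1 kcal/mol above that of channel 1. No winner is named among these channels: the data set holds further channels from this reactant that are not told here.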